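What do the drawn structures say before any energy is known? In `CC(=O)[CH:8]=[N+:6]=[N-:3]` the carbon C8 carries an acetyl group and a hydrogen, and it is joined to N6, which is joined to the terminal N3. In `CO/[CH:5]=[CH:9]/C` the carbon C5 bears a methoxy group and C9 bears a methyl group, on opposite sides of the double bond. The product `CO[C@H:5]1[N:3]=[N:6][C@@H:8](C(C)=O)[C@@H:9]1C` is a ring of five atoms. C8-C9 forms and N3-C5 forms. C9-C5 drops to a single bond, and so does C8-N6.

How high should the climb be? The forecaster reasoned that the acetyl group pulls electron density from the diazo carbon and that the methoxy group pushes density into the alkene. It thought the pairing well matched, and it expected C9 to seek out C8. The forecaster judged that the missing solvent would leave the polar saddle point with small help, so it expected a barrier of middling height. For the reaction energy, the forecaster argued that trading two pi bonds for two sigma bonds should release energy, and it thought that the ring and the lost conjugation of the acetyl group would temper that release.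

Which number is meant by the barrier has to be fixed at the start: barriers are counted from the separated molecules; unless something else is named they are given in electronic energy, in the gas phase, at ωB97M-V/def2-TZVP//B3LYP-D3(BJ)/def2-SVP. Under that convention the saddle point, with its ring of five reacting atoms, shows a barrier in electronic energy above the separated molecules at ωB97M-V/def2-TZVP//B3LYP-D3(BJ)/def2-SVP in the gas phase that comes to 21.9 kcal/mol. On the height of the climb, the blind forecast of 17.0 kcal/mol for the barrier in electronic energy above the separated molecules at ωB97M-V/def2-TZVP//B3LYP-D3(BJ)/def2-SVP in the gas phase came out 4.9 kcal/mol too low. The blind forecast of -27.0 kcal/mol for the reaction energy in electronic energy between the separate, relaxed molecules of the two sides at ωB97M-V/def2-TZVP//B3LYP-D3(BJ)/def2-SVP in the gas phase came out 5.0 kcal/mol too high.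

What does the kind of energy do to the same saddle point? With vibrations at rest counted in, one has a barrier in electronic energy with zero-point energy above the separated molecules at ωB97M-V/def2-TZVP//B3LYP-D3(BJ)/def2-SVP in the gas phase that comes to 22.9 kcal/mol. Next comes a barrier in enthalpy above the separated molecules at ωB97M-V/def2-TZVP//B3LYP-D3(BJ)/def2-SVP in the gas phase that comes to 22.4 kcal/mol. The step to free energy brings a barrier in free energy (harmonic, 1 atm) above the separated molecules at ωB97M-V/def2-TZVP//B3LYP-D3(BJ)/def2-SVP in the gas phase that comes to 35.8 kcal/mol. How are the softest vibrations to be handled? After Grimme, each vibration's entropy is placed between that of a harmonic oscillator and that of a free rotor, closer to the rotor the softer the vibration, while zero-point energy and enthalpy stay harmonic. Treated this way the calculation yields a barrier in free energy (low modes after Grimme, 1 atm) above the separated molecules at ωB97M-V/def2-TZVP//B3LYP-D3(BJ)/def2-SVP in the gas phase that comes to 36.3 kcal/mol. With the other standard state it becomes a barrier in free energy (low modes after Grimme, 1 M) above the separated molecules at ωB97M-V/def2-TZVP//B3LYP-D3(BJ)/def2-SVP in the gas phase that comes to 34.4 kcal/mol.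

What remains is the level, on unchanged geometries: the barrier in electronic energy above the separated molecules in the gas phase, always with the saddle point and the minima on both sides as optimised at B3LYP-D3(BJ)/def2-SVP, comes to 17.2 kcal/mol at B3LYP-D3(BJ)/def2-SVP, 24.3 kcal/mol at M06-2X/def2-TZVP, 19.8 kcal/mol at PBE0-D3(BJ)/def2-TZVP, 24.2 kcal/mol at ωB97X-D/def2-TZVP and 21.9 kcal/mol at ωB97M-V/def2-TZVP.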